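`CC(=O)[C:9](C)=[N+:2]=[N-:4].CC[CH:7]=[S:6]`

Let me take the bonds in turn. C9-S6 has to form. N4-C7 has to form. C9-N2 drops to a single bond, and S6-C7 drops to a single bond. I write the whole reaction out to keep every atom in view: `CC(=O)[C:9](C)=[N+:2]=[N-:4].CC[CH:7]=[S:6]>>CC[C@H:7]1[N:4]=[N:2][C@:9](C)(C(C)=O)[S:6]1`. As drawn, from left to right, this step is a 1,3-dipolar cycloaddition of a diazo compound to a thiocarbonyl group.

Now I read the partners atom by atom. In the diazo partner, C9 carries a methyl group and a carbonyl group with its own methyl group. C9 is joined to N2, and N2 is joined to N4. N2 bears the positive formal charge and N4 bears the negative one. In the thiocarbonyl partner, C7 carries an ethyl group and a hydrogen, and it is double bonded to S6. So the two ends of the three-atom unit C9, N2, N4 are the atoms that gain new partners: C9 gets S6, and N4 gets C7.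

I check that against the drawn product. It holds a ring of five atoms: C9, N2, N4, C7 and S6. S6 stands between the two carbons C9 and C7. N2 and N4 are drawn with a double bond between them. C9 now holds S6, N2, the methyl group and the carbonyl group. C7 holds S6, N4, the ethyl group and a hydrogen. The atom count is settled, and I move on to the path.

I fix the terms now: the level is B3LYP-D3(BJ)/def2-SVP in the gas phase, the energies are given in electronic energy and a barrier is counted from the complex of the two partners, unless something else is named. For the bonds, the bond orders are of Wiberg's kind, in the IAO basis and the charges are IAO charges.

I look at C9 and S6, and at N4 and C7. 4% into the stretch of the path in which the bonds change, the electronic energy at B3LYP-D3(BJ)/def2-SVP in the gas phase stands at 5.4 kcal/mol above the complex of the two partners; C9-S6 is 2.88 Å long (bond order 0.05), N4-C7 is 2.77 Å long (0.06).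

Where does the transition state lie? 51% of the stretch of the path in which the bonds change lies before the transition state.

How high does it stand? The climb comes out as a barrier that comes to 12.1 kcal/mol in electronic energy above the complex of the two partners at B3LYP-D3(BJ)/def2-SVP in the gas phase. Alongside it I set a barrier that comes to 12.7 kcal/mol in electronic energy above the complex of the two partners at ωB97M-V/def2-TZVP//B3LYP-D3(BJ)/def2-SVP in the gas phase.

Is this transition state early or late? Early or late is judged here by the bond orders: on average the two forming bonds have come 35% of their way at the transition state (early under 40%, late over 60%), which makes it early; the place on the way, in per cent of the stretch, is a second measure. The path runs in one stage.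

I return to the same four atoms, C9 with S6 and N4 with C7. 99% into the stretch of the path in which the bonds change, the electronic energy at B3LYP-D3(BJ)/def2-SVP in the gas phase stands at 11.3 kcal/mol below the complex of the two partners; C9-S6 is 2.01 Å long (bond order 0.84), N4-C7 is 1.51 Å long (0.97).

The path goes on beyond the point at 99% of that stretch: the energy there is still 4.4 kcal/mol above the minimum at the product end of the path. The step has a -15.7 kcal/mol reaction energy in electronic energy between the minima at the two ends of the path at B3LYP-D3(BJ)/def2-SVP in the gas phase. This step's reaction energy is better taken from ωB97M-V/def2-TZVP, which on the same geometries gives -24.5 kcal/mol.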